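What sits on or next to the reacting atoms? Start from the drawing of the reactant, `C[Si](C)(C)O[C:4](=[CH2:3])[O:1][CH2:8]/[CH:5]=[CH:7]/C(F)(F)F`. C4 bears two oxygens: O1, bonded onward to C8, and a second oxygen that carries the trimethylsilyl group. C3 is a bare methylene end, double-bonded to C4. C8 is a methylene as well, bonded to C5, and C5 is double-bonded to C7. C7 holds the trifluoromethyl group, drawn trans to C8 across that double bond.

What has to change to reach the product? The whole step is drawn as `C[Si](C)(C)O[C:4](=[CH2:3])[O:1][CH2:8]/[CH:5]=[CH:7]/C(F)(F)F>>C[Si](C)(C)O[C:4]([CH2:3][C@H:7](C(F)(F)F)[CH:5]=[CH2:8])=[O:1]`. C3-C7 forms and O1-C8 breaks. C4-O1 rises to a double bond and C8-C5 rises to a double bond, while C3-C4 drops to a single bond and C5-C7 drops to a single bond. The product `[CH2:8]=[CH:5][C@H:7]([CH2:3][C:4](=[O:1])O[Si](C)(C)C)C(F)(F)F` has C7 bonded to C3, to C5 and to the trifluoromethyl group, with C8 now a terminal methylene.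

Where is the fork, if both paths make and break these same bonds? The reacting atoms C3, C4, O1, C8, C5 and C7 form a ring of six atoms at the transition state, and the fork lies in the shape of that ring. On one path, the boat, the six atoms lie roughly as in the boat form of cyclohexane. On the other, the chair, they lie roughly as in the chair form.

What would one expect from the structures alone? The forecaster reasoned that the substituents would decide the preference. The forecaster pictured the trans trifluoromethyl group sitting pseudoequatorial in a chair and pointing away from C3 and C4. In a boat that group should be pushed toward C4 and its siloxy group. The forecaster argued that a boat would also suffer eclipsing of the C5-C7 bond with the C3-C4 bond. The unsubstituted C3 was thought to offer nothing that would push the system toward a boat. The forecaster judged that the siloxy group would stay outside the ring in either fold and would not rescue the boat. The forecaster expected that the chair would be the lower transition state. The forecaster reasoned that the gap would be an ordinary margin for a chair over a boat.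

Energies are given in electronic energy at ωB97M-V/def2-TZVP//B3LYP-D3(BJ)/def2-SVP in the gas phase and a barrier is counted from the reactant at its lowest located minimum, unless something else is named. As to the order of the two paths, the blind forecast that the chair path would have the lower barrier holds: the barrier in electronic energy above the reactant at its lowest located minimum at ωB97M-V/def2-TZVP//B3LYP-D3(BJ)/def2-SVP in the gas phase on the boat path, 27.8 kcal/mol, is higher than that on the chair path, 24.7 kcal/mol. The blind forecast of 3.0 kcal/mol for the gap by which the chair path would lie below the other, both barriers taken in electronic energy above the reactant at its lowest located minimum at ωB97M-V/def2-TZVP//B3LYP-D3(BJ)/def2-SVP in the gas phase, came out 0.1 kcal/mol too small, which counts as a hit.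

What is the margin between the two paths? The barrier in electronic energy above the reactant at its lowest located minimum at ωB97M-V/def2-TZVP//B3LYP-D3(BJ)/def2-SVP in the gas phase of the boat path lies 3.1 kcal/mol above that of the chair path. The chair path is favoured over the boat path, of the paths computed. A sceptic asks for a second pair of barriers, and the barrier in electronic energy above the reactant at its lowest located minimum at B3LYP-D3(BJ)/def2-SVP in the gas phase on the boat path, 23.9 kcal/mol, is higher than that on the chair path, 21.5 kcal/mol.

Can the end point tell the paths apart? The reaction energy in electronic energy between the reactant and the product, each at its lowest located minimum at ωB97M-V/def2-TZVP//B3LYP-D3(BJ)/def2-SVP in the gas phase on the chair path, -36.1 kcal/mol, and that on the boat path, -35.3 kcal/mol, are about the same.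

The next thing to know is how far each transition state has come along its path. Here bond orders are Wiberg bond orders in the IAO basis and charges are IAO charges, at B3LYP-D3(BJ)/def2-SVP. The transition state is early in both paths. Take the boat: it shows 2.48 Å for C3-C7 and 1.85 Å for O1-C8 at the boat transition state, and at the boat transition state, C3-C7 is less advanced than O1-C8. Then the chair: it shows 2.39 Å for C3-C7 and 1.82 Å for O1-C8 at the chair transition state.

Which quantities can be set aside when the two saddle points are compared? The two paths are about the same in the O1-C8 distance, the charge on C3, the charge on O1, the charge on C8 and the charge on C7, all at the transition state. What of the forming bond? C3-C7 at the boat transition state, 2.48 Å, is longer than that bond at the chair transition state, 2.39 Å.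

Does the barrier go along with the C3-C7 distance here?

In this pair the lower barrier in electronic energy above the reactant at its lowest located minimum at ωB97M-V/def2-TZVP//B3LYP-D3(BJ)/def2-SVP in the gas phase goes with the shorter C3-C7 distance at the transition state.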